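`N1(Cc2ccc(cc2)Br)CC[CH:8](CC1)[C@@:2]1([CH2:7][N:3]([CH2:10][CH2:5][CH2:4]1)[C:9]([CH2:6]C)=O)[c:1]1ccccc1`

A propanoyl group sits on N3 through its carbonyl carbon C9. C2 carries a phenyl group through C1 and another piperidine ring through C8, whose nitrogen bears a bromobenzyl group. The remaining ring atoms, C4, C5, C7 and C10, carry only hydrogen.

`N1(Cc2ccc(cc2)Br)CC[CH:8](CC1)[C@@:2]1([CH2:7][N:3]([CH2:10][CH2:5][CH2:4]1)[C:9]([CH2:6]C)=O)[c:1]1ccccc1`

The moving part is the ring itself, C10-C5-C4-C2-C7-N3, closed by the bond between N3 and C10. The step is a piperidine ring leaving its chair. C1 on C2 is axial and C8 on C2 is equatorial in the starting chair. The path starts from this chair, which need not be the lower one. The origin of the energies and structures is OrbMol v2, a neural network potential.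

The forecaster began at N3: the propanoyl group made this nitrogen amide-like and nearly planar, which flattened the ring there and partly opened the torsions about N3-C7 and N3-C10, and the chair was judged somewhat easier to distort than a plain cyclohexane ring. It then turned to quaternary C2, reasoning that the axial phenyl at C1 had a single true syn-axial partner, the axial hydrogen on C5, as the other such position was the planar nitrogen, which had no axial substituent. The starting chair therefore seemed only mildly strained, the forecaster concluded, with little to release on leaving it, though the phenyl was expected to swing outward in the twist-boat and ease that contact. Against this softening it weighed piperidinyl C8 and phenyl C1, which it thought made passage through eclipsing about C2-C4 and C2-C7 costly, so that a transition region with near-eclipsed atoms around C2 or C4-C5 paid extra. It also expected the amide to hold, with carbonyl C9 staying coplanar with C7 and C10 and its strain against these ring carbons changing only modestly. The forecaster therefore settled on a barrier near the ordinary ring value and a twist-boat lying above the chair by a gap trimmed slightly by relief at the axial phenyl.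

The calculation followed the atoms of the ring step by step. From the chair the ring goes over to a twist-boat. The potential stands in for ωB97M-V with def2-TZVPD. The ring's puckering amplitude moves from 0.57 Å through 0.59 Å at the saddle point to 0.77 Å. The scale is gas-phase electronic energy, from the starting form, save where noted. The path holds a climb of 7.7 kcal/mol in electronic energy to the saddle point, and the same step carries a barrier of 7.5 kcal/mol in free energy at 298 K, low modes after Grimme. The path was followed from one starting conformer. On the barrier in electronic energy the forecaster gave 10.0 kcal/mol, which is 2.3 kcal/mol too high. The tilt about C9-N3, counted from flat, measures about 5° at the transition state, and the total of the bond angles around N3 moves from about 360° through 360° in the transition structure to about 360°. The end lies 4.1 kcal/mol above the start in electronic energy, and in free energy at 298 K, end minus start is 4.1 kcal/mol. On the end minus the start in electronic energy the forecaster named 4.5 kcal/mol, which is 0.4 kcal/mol too high. The twist-boat faces a barrier of 3.6 kcal/mol in electronic energy for the way back. This is the first leg of a ring inversion; the way on to the other chair was not computed.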